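Which bonds are made and broken in the step `COC(OC)[C:8](=[CH2:5])[N-:7][N+:6]#[C:9]c1ccccc1>>COC(OC)[C:8]1=[N:7][N:6]=[C:9](c2ccccc2)[CH2:5]1`, and what does the calculation give for it and for a further step of its class?

The bond to be made is C9-C5, which joins the two ends of the reacting chain, and no bond is broken outright: C9-N6 drops to a double bond, N7-C8 rises to a double bond, and C8-C5 drops to a single bond. The step drawn here, read from left to right, is a 1,5-electrocyclisation of an N-vinyl nitrile imine.

The reactant `[CH2:5]=[C:8]([N-:7][N+:6]#[C:9]c1ccccc1)C(OC)OC` is an open-chain molecule, neutral overall, in which C5, C8, N7, N6 and C9 stand in that sequence. C5 is a methylene end with two hydrogens, joined by a double bond to C8. C8 bears a dimethoxymethyl group, that is, a carbon with one hydrogen and two methoxy groups, and it has a single bond to N7. N7 carries a formal negative charge and is singly bonded to N6, which carries a formal positive charge. N6 is triply bonded to C9, and C9 bears a phenyl ring.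

The product `COC(OC)[C:8]1=[N:7][N:6]=[C:9](c2ccccc2)[CH2:5]1` is a neutral five-membered ring made of two adjacent nitrogen atoms and three carbon atoms. On this side the formal charges at N7 and N6 are gone, and neither nitrogen bears a hydrogen or a substituent. C5 is a methylene carbon bonded to both C8 and C9, and it is the one ring atom that carries hydrogen.

Reaction energies are differences between the reactant and the product, each at its lowest located minimum; only the level of the energy changes: the geometries are those of B3LYP-D3(BJ)/def2-SVP; the comparison is of electronic energies in the gas phase.

The reaction energy of this step is -39.0 kcal/mol at B3LYP/def2-SVP, -40.3 kcal/mol at B3LYP-D3(BJ)/def2-SVP: the reaction energy shifts by -1.3 kcal/mol.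

Among the 133 steps counted for this class, the shift has its median at -1.5 kcal/mol; -2.1 kcal/mol to -0.7 kcal/mol holds eight of ten; this step, one of those counted, lies inside that span.

For a further step in this class, take 1.5 kcal/mol off its reaction energy at B3LYP/def2-SVP to estimate the one at B3LYP-D3(BJ)/def2-SVP, with a margin of 0.8 kcal/mol (how far the span above reaches from its median); it is the shift's spread that the margin measures: how near either level comes to the true value is another matter.

Applied to this step, the rule turns -39.0 kcal/mol into -40.5 kcal/mol (less 1.5 kcal/mol); the calculation at B3LYP-D3(BJ)/def2-SVP has -40.3 kcal/mol; 0.2 kcal/mol apart, inside the margin. With the geometries unchanged, a better level, ωB97M-V/def2-TZVP, gives this step a reaction energy of -51.7 kcal/mol.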